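Let us put on the board what the forecaster could see, and what not. It could see the two drawn structures, the list of bonds that change, and the question being asked. It saw no energy, no distance and no bond order from the calculation.

The reactant is `[H]/N=[C:9](/C)[NH:1]/[C:2](N)=[N:3]/C` and the product is `[H]/N=[C:9](/C)[N:3](C)/[C:2](N)=[N:1]/[H]`. In the reactant C9 carries a methyl group and its own imino nitrogen, and it is bonded to N1, which bears a hydrogen. N1 is bonded to C2, C2 carries an amino group, and C2 is doubly bonded to N3, the nitrogen with the methyl group. In the product C9 sits on N3, and N1 is the imino nitrogen of C2, still with its hydrogen. So C9-N3 forms and N1-C9 breaks. As drawn, N1-C2 rises to a double bond and C2-N3 drops to a single bond. The carbon C9 walks from one end of the N1, C2, N3 chain to the other, and the reacting atoms close a ring of four atoms at the transition state.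

Now the forecast. The forecaster reasoned that a shift through four centres, with C9 bridging both nitrogens at once, should be awkward for the orbitals involved. It reasoned that C9 is already doubly bonded to its own imino nitrogen, so that taking on N3 while N1 leaves would push C9 toward a roughly tetrahedral environment and would disturb the conjugation in both amidine units. From this the forecaster concluded that the barrier should lie above those of ordinary additions or proton transfers. The forecaster argued that reactant and product are isomers of the same type, so the two ends of the path should be nearly symmetric. With such ends it expected the saddle point to be central. The forming and the breaking bond were expected to be close in length, both stretched beyond a normal single bond between carbon and nitrogen and yet short of separation.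

We turn to the calculation, and we begin with geometry. On the breaking side, the optimised structures have N1-C9 at 1.40 Å at the reactant end of the path and then N1-C9 at 1.78 Å at the transition state. For that distance, the forecast of 1.95 Å for N1-C9 was 0.17 Å too long. On the forming side the saddle point shows C9-N3 at 1.77 Å, and the bond settles with C9-N3 at 1.46 Å at the product end of the path. The blind forecast of 1.95 Å for C9-N3 at the transition state was 0.18 Å too long.

Next we ask how far the bonds have come, and for that we need a convention: the charges are IAO charges and the bond orders are of Wiberg's kind, in the IAO basis, at B3LYP-D3(BJ)/def2-SVP. In the four-atom ring we find a bond order of 0.55 for C9-N3 at the transition state and a bond order of 0.55 for N1-C9. The two bonds of the chain show a bond order of 1.34 for N1-C2 and a bond order of 1.36 for C2-N3. Expressed as progress, C9-N3 stands at 58% of its change in bond order, and N1-C9 stands at 50% of its change in bond order. As for the course of the path, along the path C9-N3 and N1-C9 change together. On the place of the saddle point, the blind forecast that the transition state would be central holds: the saddle point is central.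

What remains is the height of the climb. A word on bookkeeping before it: barriers are counted from the minimum at the reactant end of the path; unless something else is named they are given in electronic energy, in the gas phase, at ωB97M-V/def2-TZVP//B3LYP-D3(BJ)/def2-SVP. The two minima are separated by a 5.6 kcal/mol reaction energy in electronic energy between the minima at the two ends of the path at ωB97M-V/def2-TZVP//B3LYP-D3(BJ)/def2-SVP in the gas phase. For the walk of C9 across the chain the calculation gives a 44.4 kcal/mol barrier in electronic energy above the minimum at the reactant end of the path at ωB97M-V/def2-TZVP//B3LYP-D3(BJ)/def2-SVP in the gas phase. Set against this number, the blind forecast of 42.0 kcal/mol for the barrier in electronic energy above the minimum at the reactant end of the path at ωB97M-V/def2-TZVP//B3LYP-D3(BJ)/def2-SVP in the gas phase was 2.4 kcal/mol too low.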